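Start with the groups on the reacting atoms in `CC(C)/[CH:4]=[S+:7]/[O-:9].COC[C:5](C)=[CH2:8]>>COC[C@:5]1(C)[O:9][S:7][C@@H:4](C(C)C)[CH2:8]1`. On the left, C4 carries one hydrogen and an isopropyl group and is double-bonded to S7. S7 bears the formal plus charge, and its neighbour O9 bears the formal minus charge. So `CC(C)/[CH:4]=[S+:7]/[O-:9]` is a sulfine: the chain C4, S7, O9 has a carbon at one end and an oxygen at the other, and the isopropyl group is its one carbon substituent.

The partner `[CH2:8]=[C:5](C)COC` is an alkene with two unlike ends. C8 is a bare methylene end with two hydrogens. C5 carries a methyl group and a methoxymethyl group, so it has no hydrogen at all. The ether oxygen stands one carbon out from C5, and none of its bonds changes in the drawing.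

Now across the arrow. In `COC[C@@:5]1(C)[CH2:8][C@H:4](C(C)C)[S:7][O:9]1` the ends of the chain are tied to the ends of the alkene: C4 is attached to C8, and O9 is attached to C5. Walk around the product: C5, O9, S7, C4, C8, then back to C5. That is a ring of five atoms, with the sulfur and the oxygen as neighbours. The drawn product carries no formal charges. The orientation can be read straight off: the carbon with the isopropyl group goes to the methylene end, and the oxygen goes to the carbon with two substituents. C5 ends up bonded to O9, C8, the methyl group and the methoxymethyl group, and C4 to S7, C8, the isopropyl group and its hydrogen. Both are drawn as defined stereocentres.

Two bonds form in this one step, C4-C8 and O9-C5. C4-S7 drops to a single bond, and C8-C5 drops to a single bond. S7 and O9 are joined by a single line on both sides of the arrow.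

At the saddle point the reacting atoms form a ring of five atoms, and the transition state is endo. So how high is this step?

Each number in a solvent rests on single points at the gas-phase geometries, in electronic energy at B3LYP-D3(BJ)/def2-SVP, and is set against the gas phase; the barrier is counted from the complex of the two partners; up to 0.5 kcal/mol counts as about the same. For the step as drawn, the calculation gives a barrier of 16.5 kcal/mol in the gas phase. Acetonitrile lowers the barrier by 0.6 kcal/mol in the conductor-like model and lowers it by 0.9 kcal/mol in SMD. Toluene lowers the barrier by 0.3 kcal/mol in the conductor-like model and lowers it by 0.5 kcal/mol in SMD: both count as about the same as in the gas phase. In the conductor-like model the barrier comes out about the same in acetonitrile and in toluene: 0.3 kcal/mol apart. By charge is meant the IAO charge. The labelled atoms are C4, S7 and O9 of the sulfine and C5 and C8 of the alkene; at them C4-C8 and O9-C5 form, C4-S7 drops to a single bond and C8-C5 drops to a single bond. The labelled atoms bear 0.35 e less charge, whatever its sign, at the transition state than at the reactant end of the path. Of every 100 steps computed alike whose labelled atoms bear over 0.10 e less charge, signs aside, at the transition state, acetonitrile in the conductor-like model lowers the barrier in 31, leaves it about the same in 35 and raises it in 34: this step is one of the 31 with the lower barrier; in SMD acetonitrile lowers this step's barrier.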